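`Cl[C:9]([CH:8]=[C:3]=[O:5])=[O:10].FC(F)(F)[C:6]#[CH:1]>>FC(F)(F)[c:6]1[c:3](=[O:5])[cH:8][c:9](Cl)[o:10][cH:1]1`

`Cl[C:9]([CH:8]=[C:3]=[O:5])=[O:10].Cl[C:6]#[CH:1]>>Cl[c:9]1[cH:8][c:3](=[O:5])[c:6](Cl)[cH:1][o:10]1`

Read from left to right, both reactions drawn here are of one class: each is a [4+2] cycloaddition of an alpha-oxoketene with an alkyne to a 4H-pyran-4-one.

What stays the same in both: the alpha-oxoketene partner. It has a chain of three carbons. C3 carries O5 and is double-bonded to C8, C8 carries one hydrogen and is joined to C9, and C9 carries chlorine and the carbonyl oxygen O10. The alkyne is terminal in both, with hydrogen on C1 and the varied group on C6. Two bonds form, the same two in the trifluoromethyl member and the chloro member: O10-C1 and C3-C6. These close a six-membered ring of O10, C1, C6, C3, C8 and C9. No bond breaks. As drawn, C9-C8 rises to a double bond, O10-C9 drops to a single bond, C8-C3 drops to a single bond, and C1-C6 goes from triple to double. The one group that changes sits on C6: a trifluoromethyl group in the trifluoromethyl member, a chlorine atom in the chloro member. C6 is itself a reacting atom: the new bond C3-C6 ends on it. Each product has O5 on C3 as the ring ketone, chlorine on C9, and hydrogen on C1 and C8. The trifluoromethyl member's product `[O:5]=[c:3]1[cH:8][c:9](Cl)[o:10][cH:1][c:6]1C(F)(F)F` has the trifluoromethyl group on C6, and the chloro member's product `O=c1cc(Cl)occ1Cl` has a second chlorine there.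

Both media are asked on one set of geometries, optimised in the gas phase; all barriers here are electronic energies from one level, B3LYP-D3(BJ)/def2-SVP; at 1.0 kcal/mol or less a gap counts as too close to call; the zero of both barriers is the separated molecules.

In the gas phase the calculation gives 17.8 kcal/mol for the trifluoromethyl member and 20.8 kcal/mol for the chloro member: the trifluoromethyl member has the lower one, by 3.0 kcal/mol.

The barriers in a conductor-like polarizable continuum model of acetonitrile are 20.1 kcal/mol for the trifluoromethyl member and 23.3 kcal/mol for the chloro member: the trifluoromethyl member has the lower one, by 3.2 kcal/mol.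

The barriers move by +2.3 kcal/mol for the trifluoromethyl member and by +2.5 kcal/mol for the chloro member between the gas phase and the conductor-like model of acetonitrile; the chloro member's barrier less the trifluoromethyl member's makes a gap of +3.0 kcal/mol before the change and of +3.2 kcal/mol after, a move of 0.2 kcal/mol.

Over 299 counted pairs, made of 216 reactions of this class, barriers move by 2.6 kcal/mol in the median, gaps by 0.4 kcal/mol, each taken without its sign; in eight of ten pairs the gap moves by 0.7 kcal/mol at most; where the gap is called in the gas phase, in 196 pairs, the order holds in the conductor-like model of acetonitrile in 170, turns in 2 and is too close to call in 24; this pair is among those counted.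

As for a further pair of this class, the gap in the conductor-like model of acetonitrile is estimated as the gap in the gas phase, plus or minus 0.7 kcal/mol in eight cases of ten; a single barrier is another matter: its median move, 2.6 kcal/mol, is at least twice the gap's, 0.4 kcal/mol; these numbers are on the change of medium alone, not on how true the continuum model is.

This pair's own move of the gap, 0.2 kcal/mol, lies within the 0.7 kcal/mol of eight in ten; the pair's order holds: the trifluoromethyl member has the lower barrier in the gas phase and in the conductor-like model of acetonitrile.

How often such an estimate holds was counted on some computed cases of the class; for further cases it may hold less often.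

On the same geometries the more reliable ωB97M-V/def2-TZVP gives gas-phase barriers of 24.9 kcal/mol for the trifluoromethyl member and 28.5 kcal/mol for the chloro member.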